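`CC(C)=[C:3]=[N:5]/[CH:2]=[CH:8]\N`

The bonds to account for are C8-C3, C2-C8, C2-N5 and N5-C3, in `CC(C)=[C:3]=[N:5]/[CH:2]=[CH:8]\N>>CC(C)=[C:3]1[N:5]=[CH:2][CH:8]1N`. A carbon-carbon bond forms, a carbon-nitrogen single bond becomes a double bond, a carbon-carbon double bond becomes a single bond and a carbon-nitrogen double bond becomes a single bond: this step and the other members of its class, steps that start from one molecule, taken from a public data set and computed anew, share this pattern of bonds. The class takes in which changing bonds share an atom and leaves out all else in a structure; in size the members go up to 10 non-hydrogen atoms.

The reactant is an open-chain ketenimine. C3 stands in the middle of a cumulated run, with a double bond on one side to the carbon carrying the two methyl groups and a double bond on the other side to N5. N5 has a single bond to C2, which carries one hydrogen and is double-bonded to C8. C8 carries one hydrogen and the amino group. As drawn, the C2-C8 double bond is cis, with N5 and the amino group on the same side of it.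

C8-C3 forms, joining the two ends of the stretch C3, N5, C2, C8. N5-C3 drops to a single bond, C2-C8 drops to a single bond, and C2-N5 rises to a double bond. New in the product is a four-membered ring. C3 now bears N5, C8 and the double bond to the dimethyl carbon; C8 now bears C2, C3, the amino group and one hydrogen; C2 is now a ring carbon with one hydrogen and a double bond to N5.

On geometries from B3LYP-D3(BJ)/def2-SVP throughout: electronic energies in the gas phase, with barriers from the minimum at the reactant end of the path. From M06-2X/def2-TZVP to ωB97M-V/def2-TZVP this step's barrier goes from 52.5 kcal/mol to 50.0 kcal/mol: by -2.5 kcal/mol. Eight of ten of the 289 steps of its class computed alike show a move between -2.8 kcal/mol and -1.5 kcal/mol, with a median of -2.1 kcal/mol: this step lies inside that span. What carries over to a next step computed alike is the barrier at M06-2X/def2-TZVP plus the class's median, with an allowance of 0.7 kcal/mol, as an estimate of the barrier at ωB97M-V/def2-TZVP: the sum lay that near in eight of ten or more of the steps counted. Left as it stands, this step's 52.5 kcal/mol at M06-2X/def2-TZVP lies 2.5 kcal/mol from its barrier at ωB97M-V/def2-TZVP; the class's median added gives a sum of 50.4 kcal/mol, 0.4 kcal/mol away: within the allowance. The 289 steps counted include this step.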